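`CC(C)(Cl)[C:5]#[CH:3].C1CO[BH:6]O1`

Start with what the drawing gives you. C3 is the end of the alkyne and carries one hydrogen. Its neighbour C5 is joined to a carbon that bears a chlorine and two methyl groups. The other partner is a five-membered ring. In that ring, B6 stands between the two oxygens and carries H6. Here is the step: `CC(C)(Cl)[C:5]#[CH:3].C1CO[BH:6]O1>>CC(C)(Cl)/[CH:5]=[CH:3]/[B:6]1OCCO1`. The step drawn here, read from left to right, is a hydroboration of an alkyne by a free monomeric borane, boron and hydrogen adding to one side over four centres. What must change? C3-B6 forms, C5-H6 forms, and B6-H6 breaks. C3-C5 is a triple bond on the left and a double bond on the right.

Now the questions for today. How high is the barrier? From which starting point do you count it? What happens to the number when you change the method, and what happens when you surround the molecules with a solvent?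

You need a convention to talk about heights. Here the level is ωB97M-V/def2-TZVP//B3LYP-D3(BJ)/def2-SVP in the gas phase, energies are told in electronic energy and a barrier is measured from the separated molecules, save where something else is named. For this step the calculation finds a barrier of 32.3 kcal/mol above the separated molecules, in electronic energy at ωB97M-V/def2-TZVP//B3LYP-D3(BJ)/def2-SVP in the gas phase. Is there another place to start counting? Yes: the two partners also form a complex, the minimum at the reactant end of the path. Count from that complex and you get a barrier of 36.5 kcal/mol above the complex of the two partners, in electronic energy at ωB97M-V/def2-TZVP//B3LYP-D3(BJ)/def2-SVP in the gas phase. How far apart do the two starting points lie? Counted from the complex of the two partners the barrier in electronic energy at B3LYP-D3(BJ)/def2-SVP in the gas phase is 6.4 kcal/mol higher than counted from the separated molecules. Keep basis-set superposition in mind: with a double-zeta basis, partners that sit close use each other's basis functions, so the complex and the saddle point both come out a few kcal/mol too low relative to the separated molecules.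

Next, hold every structure fixed and change the method alone. Keeping the structures of the saddle point and of the minima on both sides as B3LYP-D3(BJ)/def2-SVP gave them, the barrier in electronic energy above the separated molecules in the gas phase is 30.8 kcal/mol at B3LYP-D3(BJ)/def2-SVP, 35.6 kcal/mol at B3LYP-D3(BJ)/def2-TZVP, 31.4 kcal/mol at M06-2X/6-31G(d), 24.2 kcal/mol at PBE0-D3(BJ)/def2-SVP and 32.3 kcal/mol at ωB97M-V/def2-TZVP. Take these one at a time against the method that gave the geometries. To begin with, going from B3LYP-D3(BJ)/def2-SVP to B3LYP-D3(BJ)/def2-TZVP//B3LYP-D3(BJ)/def2-SVP, in electronic energy in the gas phase, raises the barrier, counted from the separated molecules, by 4.8 kcal/mol. Next, going from B3LYP-D3(BJ)/def2-SVP to M06-2X/6-31G(d)//B3LYP-D3(BJ)/def2-SVP, in electronic energy in the gas phase, moves the barrier, counted from the separated molecules, by 0.6 kcal/mol: the two values count as about the same. And the third comparison? going from B3LYP-D3(BJ)/def2-SVP to PBE0-D3(BJ)/def2-SVP//B3LYP-D3(BJ)/def2-SVP, in electronic energy in the gas phase, lowers the barrier, counted from the separated molecules, by 6.6 kcal/mol.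

What about a solvent? Put a continuum around the molecules and ask again. The barrier, counted from the separated molecules, moves by 0.0 kcal/mol on the way from the gas phase into a conductor-like polarizable continuum model of acetonitrile, at B3LYP-D3(BJ)/def2-SVP, in electronic energy: the two values count as about the same. Then the barrier, counted from the separated molecules, moves by 0.0 kcal/mol on the way from the gas phase into the SMD (solvation model based on density) continuum model of acetonitrile, at B3LYP-D3(BJ)/def2-SVP, in electronic energy: the two values count as about the same. Turn to the other solvent, and the barrier, counted from the separated molecules, moves by 0.1 kcal/mol on the way from the gas phase into a conductor-like polarizable continuum model of toluene, at B3LYP-D3(BJ)/def2-SVP, in electronic energy: the two values count as about the same. With its second model, the barrier, counted from the separated molecules, moves by 0.2 kcal/mol on the way from the gas phase into the SMD (solvation model based on density) continuum model of toluene, at B3LYP-D3(BJ)/def2-SVP, in electronic energy: the two values count as about the same.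

Where does the step lead you? It leads to `CC(C)(Cl)/[CH:5]=[CH:3]/[B:6]1OCCO1`, with boron on C3 and the former H6 on C5. The calculation arrives at a reaction energy that comes to -48.7 kcal/mol between the minima at the two ends of the path, in electronic energy at B3LYP-D3(BJ)/def2-SVP in the gas phase. The path ends with a reaction energy that comes to -47.6 kcal/mol between the minima at the two ends of the path, in electronic energy at ωB97M-V/def2-TZVP//B3LYP-D3(BJ)/def2-SVP in the gas phase.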